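Notes to self on one swapped group. Both reactions start from the same partner, `O=C/[CH:3]=[CH:4]/Cl`, with an aldehyde on C3 and a chlorine on C4. The diene is `[CH2:6]=[CH:5]/[CH:1]=[CH:2]/C(F)(F)F` in one member and `[CH2:6]=[CH:5]/[CH:1]=[CH:2]/C` in the other. The only difference is the group on C2: trifluoromethyl in one, methyl in the other. C2 is an end carbon of the diene and gains a bond, which puts the group right on a reacting atom. The chlorine sits on C4, the atom that C2 bonds to. Drawn out, C2-C4 forms and C6-C3 forms. C1-C2, C6-C5 and C3-C4 drop to single bonds, and C5-C1 rises to a double bond. The reacting atoms form a ring of six atoms at the transition state, which in both members is endo and has the aldehyde carbonyl s-cis to the C3-C4 double bond.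

The forecaster reasoned that the aldehyde and the chlorine would make the other partner electron-poor, and that the rate would depend on how easily the diene gives up electron density. The forecaster expected the methyl group on C2 to act as a weak donor and to lift the diene's filled frontier orbital. The forecaster expected the trifluoromethyl group to pull density out of the diene and to weaken the charge transfer. The size of that group next to the chlorine on C4 should add a further penalty, while the methyl group should cost little there. The forecaster expected the methyl member to have the lower barrier, and it guessed a gap of definite size.

Energies are given in electronic energy at ωB97M-V/def2-TZVP//B3LYP-D3(BJ)/def2-SVP in the gas phase, unless something else is named, and a barrier is counted from the separated molecules. Direction first: the blind forecast that the methyl member would have the lower barrier holds: the barrier in electronic energy above the separated molecules at ωB97M-V/def2-TZVP//B3LYP-D3(BJ)/def2-SVP in the gas phase for the trifluoromethyl member, 19.5 kcal/mol, is higher than that for the methyl member, 17.2 kcal/mol. In the calculation, the barrier in electronic energy above the separated molecules at ωB97M-V/def2-TZVP//B3LYP-D3(BJ)/def2-SVP in the gas phase of the trifluoromethyl member lies 2.3 kcal/mol above that of the methyl member. The blind forecast of 4.0 kcal/mol for the gap by which the methyl member would lie below the other, both barriers taken in electronic energy above the separated molecules at ωB97M-V/def2-TZVP//B3LYP-D3(BJ)/def2-SVP in the gas phase, came out 1.7 kcal/mol too large, which counts as a hit.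

Now the saddle points. The group sits on C2. The bonds to ask about are C2-C4, then C6-C3 at the other end of the diene. The calculation has C6-C3 at 2.35 Å and C2-C4 at 2.17 Å at the transition state of the trifluoromethyl member. The other member shows C6-C3 at 2.37 Å and C2-C4 at 2.14 Å at the transition state of the methyl member. For what comes next, bond orders are Wiberg bond orders in the IAO basis, at B3LYP-D3(BJ)/def2-SVP. The two members are about the same in the C6-C3 distance, the mean share of their change in bond order that the two forming bonds have made and the synchronicity, all at the transition state. On position along the path, the transition state is early in both members.

Both steps end in a six-membered ring, `O=C[C@@H]1CC=C[C@H](C(F)(F)F)[C@H]1Cl` and `C[C@H]1C=CC[C@@H](C=O)[C@@H]1Cl`. The reaction energy in electronic energy between the separate, relaxed molecules of the two sides at ωB97M-V/def2-TZVP//B3LYP-D3(BJ)/def2-SVP in the gas phase for the trifluoromethyl member, -44.0 kcal/mol, is higher than that for the methyl member, -45.1 kcal/mol. One last comparison for later reference: the barrier in electronic energy above the separated molecules at B3LYP-D3(BJ)/def2-SVP in the gas phase for the trifluoromethyl member, 12.2 kcal/mol, is higher than that for the methyl member, 10.3 kcal/mol.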